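`CC[C:5](C)=[C:8]=O.CC(C)[CH:2]=[C:6]=O`

C5 carries an ethyl group and a methyl group and is doubly bonded to C8, which in turn holds the oxygen of that ketene. In the other ketene, C2 carries an isopropyl group and one hydrogen and is doubly bonded to C6, which holds the second oxygen. The step as drawn is `CC[C:5](C)=[C:8]=O.CC(C)[CH:2]=[C:6]=O>>CC[C@:5]1(C)[C:8](=O)[C@H:2](C(C)C)[C:6]1=O`.

The step drawn here, read from left to right, is a [2+2] cycloaddition of two ketenes to a cyclobutane-1,3-dione.

Which bonds are at stake? Two bonds form: C5-C6 joins the alkene carbon of one ketene to the carbonyl carbon of the other, and C8-C2 does the same the other way round. C5-C8 drops to a single bond, and C2-C6 drops to a single bond as well. The drawn product `CC[C@:5]1(C)[C:8](=O)[C@H:2](C(C)C)[C:6]1=O` holds a four-membered ring. That ring runs through C5, C8, C2 and C6, with a carbonyl group on C8 and another on C6, while C5 keeps its ethyl and methyl groups and C2 keeps its isopropyl group and its hydrogen.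

What would one look for from the structures alone? The forecaster reasoned that ketenes should combine in this way because the central carbon of each would be electrophilic and the terminal alkene carbon nucleophilic. It argued that the two alkyl groups on C5 should make that carbon the stronger nucleophile. It expected C6 to be the more exposed electrophile because C2 bears one alkyl group. First contact should therefore come between C5 and C6.

And the second bond? The forecaster assumed that C8 would take on positive character and that negative charge would gather on the oxygen-bearing fragment of the other ketene. It reasoned that this attraction would then pull C8-C2 shut. The forecaster pictured that closure as a distinct later phase behind a single saddle, so that the path would run in two stages. It judged the transition state central because the first bond should be substantially formed and the second should not. The forecaster argued that the alkyl groups on both partners should add resistance to the barrier, and that the ketene bearing two of them should be the less reactive type.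

Now the path itself. Energies are given in electronic energy at B3LYP-D3(BJ)/def2-SVP in the gas phase, unless something else is named, and a barrier is counted from the complex of the two partners, and bond orders are Wiberg bond orders in the IAO basis. What there is to look at on the climb are the distances C5-C6 and C8-C2. At 25% of the stretch of the path in which the bonds change the electronic energy at B3LYP-D3(BJ)/def2-SVP in the gas phase is 16.9 kcal/mol above the complex of the two partners, with C5-C6 at 1.92 Å (bond order 0.44), C8-C2 at 2.76 Å (0.05).

Where does the top of the path lie? The transition state lies at 33% of the stretch of the path in which the bonds change. On the place of that saddle, the blind forecast that the transition state would be central does not hold: judged by how far the bond changes have come, the transition state is early.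

How high does the top stand? For this saddle the calculation gives a barrier in electronic energy above the complex of the two partners at B3LYP-D3(BJ)/def2-SVP in the gas phase that comes to 17.7 kcal/mol. Beside that figure stands a barrier in electronic energy above the complex of the two partners at ωB97M-V/def2-TZVP//B3LYP-D3(BJ)/def2-SVP in the gas phase that comes to 19.3 kcal/mol. The blind forecast of 26.0 kcal/mol for the barrier in electronic energy above the complex of the two partners at B3LYP-D3(BJ)/def2-SVP in the gas phase was 8.3 kcal/mol too high.

On the other side of the saddle, the same two distances are again the things to look at. At 50% of the stretch of the path in which the bonds change the electronic energy at B3LYP-D3(BJ)/def2-SVP in the gas phase is 14.2 kcal/mol above the complex of the two partners, with C5-C6 at 1.60 Å (bond order 0.82), C8-C2 at 2.37 Å (0.38). The point at 50% of that stretch is not the path's end: its energy stands 41.4 kcal/mol above the minimum at the product end of the path. The step has a -27.2 kcal/mol reaction energy in electronic energy between the minima at the two ends of the path at B3LYP-D3(BJ)/def2-SVP in the gas phase.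

Do the two bonds change together or one after the other? C5-C6 reaches half of its change at 26% of the stretch of the path in which the bonds change, and C8-C2 reaches half of its change at 58% of that stretch. The blind forecast that C5-C6 would change before C8-C2 along the path holds: along the path C8-C2 lags behind C5-C6.

What shape does the whole path have? As for its stages, the forecast that the path would run in two stages does not hold: the path has a single stage.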